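Note to self, the step as drawn: `COC(=O)[CH-:9]S(C)(=O)=O.C=C[C:3](C(F)(F)F)=[O:1]>>C=C[C@@:3](C(F)(F)F)([C@H:9](C(=O)OC)S(C)(=O)=O)[O-:1]`.

The forecaster thought that the anion at C9 would be heavily stabilized and not very reactive on its own, with an ester group and a methylsulfonyl group on that one carbon. The forecaster reasoned that the other side would make up for this. It expected the trifluoromethyl group on C3 to make the carbonyl carbon very electron-poor.

The step drawn here, read from left to right, is a 1,2-addition of a nucleophile to the carbonyl group of an unsaturated carbonyl compound.

Partner A is `COC(=O)[CH-:9]S(C)(=O)=O`, which bears C9, and partner B is `C=C[C:3](=[O:1])C(F)(F)F`, which bears O1 and C3.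

Reading the structures: C9 carries the negative charge, a hydrogen, the ester group and the methylsulfonyl group. C3 carries the vinyl group, the trifluoromethyl group and O1. C9-C3 forms, and C3-O1 drops to a single bond, which leaves the negative charge on O1 in the drawn product. The product is drawn with C3 and C9 both as defined stereocentres.

Back to the forecast. The forecaster reasoned that the trifluoromethyl group would also stabilize the alkoxide forming at O1. The forecaster argued that the anion would have to localize partly on C9 as the new bond forms, and that this would be the main origin of the barrier. The forecaster concluded that the activated carbonyl and the stabilized alkoxide should still keep that barrier down. For the geometry, the forecaster reasoned that the electrophile would need little pyramidalization before the bond commits. A transition state with a long forming bond and a carbonyl only slightly bent out of plane would then count as early.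

Now the calculation, taking the questions in turn: orbitals, cost of distortion, height, geometry.

What follows is electronic energy at ωB97M-V/def2-TZVP on geometries from B3LYP-D3(BJ)/ma-def2-SVP (with p functions on hydrogen) in a conductor-like polarizable continuum model of dimethyl sulfoxide, with each barrier counted from the separated molecules, wherever nothing else is named; the geometries were optimised in that medium too.

The orbital side of the encounter starts with the HOMO of partner A at -5.7 eV at B3LYP-D3(BJ)/ma-def2-SVP (with p functions on hydrogen) and the LUMO of partner B at -2.9 eV at B3LYP-D3(BJ)/ma-def2-SVP (with p functions on hydrogen). For the two possible directions of electron flow, the gap from the HOMO of partner B to the LUMO of partner A at B3LYP-D3(BJ)/ma-def2-SVP (with p functions on hydrogen), 8.6 eV, is larger than the gap from the HOMO of partner A to the LUMO of partner B at B3LYP-D3(BJ)/ma-def2-SVP (with p functions on hydrogen), 2.7 eV.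

Next, the cost of bending each molecule into shape for the encounter: the electronic distortion energy of partner B at B3LYP-D3(BJ)/ma-def2-SVP (with p functions on hydrogen) in a conductor-like polarizable continuum model of dimethyl sulfoxide, 10.7 kcal/mol, is larger than that of partner A, 6.3 kcal/mol. Set against that cost stands an electronic interaction energy of -20.7 kcal/mol between the two distorted partners at the transition state at B3LYP-D3(BJ)/ma-def2-SVP (with p functions on hydrogen) in a conductor-like polarizable continuum model of dimethyl sulfoxide.

Where the step ends comes before its height, and the calculation yields a reaction energy of -10.4 kcal/mol in electronic energy between the separate, relaxed molecules of the two sides at ωB97M-V/def2-TZVP//B3LYP-D3(BJ)/ma-def2-SVP (with p functions on hydrogen) in a conductor-like polarizable continuum model of dimethyl sulfoxide.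

For the height, the optimised structures give a barrier of 2.8 kcal/mol in electronic energy above the complex of the two partners at ωB97M-V/def2-TZVP//B3LYP-D3(BJ)/ma-def2-SVP (with p functions on hydrogen) in a conductor-like polarizable continuum model of dimethyl sulfoxide.

The number to keep from this note is a barrier of -0.3 kcal/mol in electronic energy above the separated molecules at ωB97M-V/def2-TZVP//B3LYP-D3(BJ)/ma-def2-SVP (with p functions on hydrogen) in a conductor-like polarizable continuum model of dimethyl sulfoxide.

The blind forecast of 10.0 kcal/mol for the barrier in electronic energy above the separated molecules at ωB97M-V/def2-TZVP//B3LYP-D3(BJ)/ma-def2-SVP (with p functions on hydrogen) in a conductor-like polarizable continuum model of dimethyl sulfoxide was 10.3 kcal/mol too high.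

The minus sign means that the saddle point lies below the separated molecules, which first bind to a complex 3.1 kcal/mol below them.

Geometry now, beginning with the one new bond. The optimised structures have a C9-C3 distance of 1.63 Å at the product end of the path and a C9-C3 distance of 2.28 Å at the transition state.

The forecast of 2.20 Å for C9-C3 was 0.08 Å too short, which counts as a hit.

Then the electrons, for which by bond order is meant the Wiberg bond order in the IAO basis, by charge the IAO charge, at B3LYP-D3(BJ)/ma-def2-SVP (with p functions on hydrogen).

On the attacking carbon the computed values are a charge of -0.69 e on C9 at the reactant end of the path and a charge of -0.59 e on C9 at the transition state. The carbonyl carbon has a charge of 0.33 e on C3 at the reactant end of the path and a charge of 0.29 e on C3 at the transition state.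

Between the molecules, partner A has given up 0.38 e of charge at the transition state, and partner B has taken up 0.38 e of charge at the transition state.

The two bonds on the list stand side by side in the calculation, with C9-C3 with a bond order of 0.32 at the transition state and C3-O1 with a bond order of 1.57.

C9-C3 has made 34% of its change in bond order.

The blind forecast that the transition state would be early holds: the transition state is early.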